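Which bonds have to be made between which atoms, and which have to change, in `COc1ccc(/[CH:8]=[N+:1](/C)[O-:3])cc1.C1[CH:9]=[CH:2]1>>COc1ccc([C@@H:8]2[N:1](C)[O:3][C@H:2]3C[C@@H:9]23)cc1`?

The step drawn here, read from left to right, is a 1,3-dipolar cycloaddition of a nitrone to an alkene.

Two bonds form: C8-C9 joins the two molecules at one end, and O3-C2 joins them at the other. C8-N1 drops to a single bond, and C9-C2 drops to a single bond. N1-O3 is drawn as a single bond on both sides of the arrow. No bond is drawn as breaking.

What does the nitrone carry? In `COc1ccc(/[CH:8]=[N+:1](/C)[O-:3])cc1`, C8 bears one hydrogen and a benzene ring, and that ring has a methoxy group para to C8. C8 is double-bonded to N1. N1 bears a methyl group and O3, and has a formal positive charge. O3 has the formal negative charge and no other substituent.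

What does the alkene carry? `[CH:2]1=[CH:9]C1` is cyclopropene, a three-membered carbon ring. C2 and C9 share its double bond, each bears one hydrogen, and the third ring atom is a methylene carbon bonded to both. The two alkene carbons carry the same groups.

What is new in the product? `COc1ccc([C@H:8]2[C@@H:9]3C[C@@H:2]3[O:3][N:1]2C)cc1` holds a five-membered isoxazolidine ring of C8, N1, O3, C2 and C9, fused to the three-membered ring along C9-C2. C8 now bears the aryl group, a hydrogen, N1 and C9, and O3 links N1 to C2. The formal charges are gone, and C8, C2 and C9 are drawn as stereocentres.

Gas phase, electronic energies, barriers from the separated molecules; the geometries come from B3LYP-D3(BJ)/def2-SVP.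

At B3LYP-D3(BJ)/def2-SVP this step's barrier is 5.7 kcal/mol, at B3LYP-D3(BJ)/def2-TZVP 10.5 kcal/mol: a move by +4.8 kcal/mol.

The 299 steps of its class computed alike show +5.5 kcal/mol in the median for that change, eight of ten between +4.3 kcal/mol and +6.6 kcal/mol: this step lies inside that span.

A next step of this class computed alike: its barrier at B3LYP-D3(BJ)/def2-SVP plus the class's median, give or take 1.2 kcal/mol, is what to expect at B3LYP-D3(BJ)/def2-TZVP: it held in eight of ten or more of these steps.

Held against this step: the sum, 11.2 kcal/mol, lies 0.7 kcal/mol from the barrier at B3LYP-D3(BJ)/def2-TZVP, 10.5 kcal/mol: inside the allowance.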